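`O=[C:7]=[CH:9]Cl.COC(=O)OC[CH:6]=[O:3]>>COC(=O)OC[C@H:6]1[C@@H:9](Cl)[C:7](=O)[O:3]1`

`O=[C:7]=[CH:9]F.COC(=O)OC[CH:6]=[O:3]>>COC(=O)OC[C@@H:6]1[C@H:9](F)[C:7](=O)[O:3]1`

Each of the two reactions drawn here, read from left to right, is a [2+2] cycloaddition of a ketene with a carbonyl compound to a beta-lactone.

One atom is swapped between the two drawings: the chloro member has chlorine on C9 of the ketene, where the fluoro member has fluorine. C9 also carries one hydrogen and is double-bonded to C7, the central ketene carbon, and C7 is double-bonded to an oxygen that takes on no new bond. The partner in both members is a small aldehyde, `COC(=O)OC[CH:6]=[O:3]`. Its carbonyl carbon C6 is double-bonded to O3 and joined to a methylene group, which leads through an oxygen to a methyl carbonate. Two bonds form, C9-C6 and C7-O3. The C9-C7 double bond drops to a single bond, and the C6-O3 double bond drops to a single bond. The changed halogen sits directly on C9, an atom that takes on a new bond, and next to C7. The carbonate side chain takes no part in the bond changes as drawn. Each product is a ring of four atoms, C6, C9, C7 and O3, with the outer oxygen on C7 as the lactone carbonyl. Chlorine or fluorine stands on C9 beside one hydrogen, and C6 holds the methylene group with the carbonate. Each product is drawn as one stereoisomer, with stereocentres at C6 and C9.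

No structure is optimised anew for either level: the geometries are those of B3LYP-D3(BJ)/def2-SVP; a barrier means, for both members, the height above the separated molecules; electronic energy and the gas phase apply to every barrier here; no lower barrier is named where the two lie within 1.0 kcal/mol. The chloro member comes to a barrier of 20.4 kcal/mol at B3LYP/def2-SVP, the fluoro member to one of 15.3 kcal/mol: the two lie 5.1 kcal/mol apart, and the fluoro member has the lower barrier. At B3LYP-D3(BJ)/def2-SVP the barrier is 13.1 kcal/mol for the chloro member and 9.7 kcal/mol for the fluoro member; the gap is 3.4 kcal/mol, and the lower barrier is the fluoro member's. Set against B3LYP/def2-SVP, B3LYP-D3(BJ)/def2-SVP moves the chloro member's barrier by -7.3 kcal/mol and the fluoro member's by -5.6 kcal/mol; with its sign, as the fluoro member's barrier less the chloro member's, the gap reads -5.1 kcal/mol and then -3.4 kcal/mol: a move of 1.7 kcal/mol. Among 461 counted pairs that 357 reactions of the class form, the median size of a barrier's move is 5.6 kcal/mol, that of a gap's move 0.7 kcal/mol; 1.4 kcal/mol or less is the move of eight gaps in ten; among the 356 pairs with a called gap at B3LYP/def2-SVP the order is the same at B3LYP-D3(BJ)/def2-SVP for 318, the other way round for 1 and too close to call for 37; this pair is one of those counted. When a further pair of the class is taken up, the gap at B3LYP-D3(BJ)/def2-SVP is usually found within 1.4 kcal/mol of the gap at B3LYP/def2-SVP; the barriers themselves move at least twice as far: 5.6 kcal/mol in the median against 0.7 kcal/mol; how true either level is lies outside these numbers. This pair's gap moves by 1.7 kcal/mol, beyond the allowance of 1.4 kcal/mol; the pair's order holds: the fluoro member has the lower barrier at B3LYP/def2-SVP and at B3LYP-D3(BJ)/def2-SVP.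

How often such an estimate holds was counted on some computed cases of the class; for further cases it may hold less often.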